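Student: Looking at `Fc1ccc([C:8]#[N+:9][CH2-:1])cc1.c1coc([C:3]#[N:6])n1>>Fc1ccc([C:8]2=[N:9][CH2:1][N:6]=[C:3]2c2ncco2)cc1`, which bonds have to be made, which have to be broken, and what is each molecule?

Tutor: Two bonds have to be made, C8-C3 and C1-N6. What has to be broken is one bond out of each of two triple bonds: C3-N6 is triple in the nitrile and double in the product, and the triple bond between C8 and N9 in the ylide is drawn double in the product.

As drawn, from left to right, this step is a 1,3-dipolar cycloaddition of a nitrile ylide to a nitrile.

Take the left side of the arrow. In the nitrile ylide, C8 carries a para-fluorophenyl ring. N9 bears the formal positive charge and is singly bonded to C1, a methylene end with two hydrogens and the formal negative charge. The nitrile partner is an oxazole ring with a cyano group on the ring carbon between its oxygen and its nitrogen. C3 is the cyano carbon, attached to that ring carbon, and N6 is the cyano nitrogen, with no substituent of its own.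

Now the right side. The product is a single molecule with no formal charges, and it holds a new five-membered ring of three carbon atoms and two nitrogen atoms. C1 stands in that ring as a methylene carbon between N9 and N6. The fluorophenyl ring sits on C8 and the oxazole ring on C3, two neighbouring ring atoms joined by the new bond C8-C3.

The geometries come from B3LYP-D3(BJ)/def2-SVP and stay the same at both levels; all energies are electronic energies in the gas phase; each reaction energy is taken between the separate, relaxed molecules of the two sides. This step's reaction energy reads -65.6 kcal/mol at B3LYP-D3(BJ)/def2-SVP and -59.0 kcal/mol at B3LYP-D3(BJ)/def2-TZVP, a shift of +6.6 kcal/mol. Within the class, over 39 counted steps, the shift has a median of +6.0 kcal/mol, eight of ten from +5.2 kcal/mol to +6.6 kcal/mol; among those counted, this step lies at the upper end of that span. On a further step of the class, the class's rule gives its reaction energy at B3LYP-D3(BJ)/def2-TZVP as the one at B3LYP-D3(BJ)/def2-SVP plus 6.0 kcal/mol, give or take 0.8 kcal/mol, as far as that span reaches from the median; the margin tells how well the one level can stand in for the other in this class, not how accurate either is. Applied to this step, the rule turns -65.6 kcal/mol into -59.6 kcal/mol (plus 6.0 kcal/mol); at B3LYP-D3(BJ)/def2-TZVP the calculation gives -59.0 kcal/mol, a gap of 0.6 kcal/mol, inside the margin. This step's reaction energy is better taken from ωB97M-V/def2-TZVP, which on the same geometries gives -67.7 kcal/mol.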